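`[CH2:2]=[CH:5][CH:3]=[CH2:9].C[N:8]=[O:6]>>C[N:8]1[CH2:2][CH:5]=[CH:3][CH2:9][O:6]1`

`O=[N+]([O-])/[CH:2]=[CH:5]/[CH:3]=[CH2:9].C[N:8]=[O:6]>>C[N:8]1[C@H:2]([N+](=O)[O-])[CH:5]=[CH:3][CH2:9][O:6]1`

Read from left to right, both reactions drawn here are of one class: each is a hetero-Diels-Alder reaction of a diene with a heterodienophile.

What stays the same in both: the heterodienophile is nitrosomethane, with a methyl group on N8 and a double bond between N8 and O6. The diene is a chain of four carbons, with C2-C5 and C3-C9 drawn double and C5-C3 drawn single. In the hydrogen member and the nitro member alike, two new bonds form, C2-N8 and C9-O6. C2-C5, C3-C9 and N8-O6 each drop to a single bond, and C5-C3 rises to a double bond. Nothing breaks outright: every atom keeps its old neighbours.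

The one change sits on C2. In the hydrogen member, C2 is a plain methylene end and the diene is butadiene. In the nitro member, a nitro group replaces one hydrogen on C2, so the group stands directly on an atom that gains a bond. Its nitrogen is a separate atom from N8.

Each product is a six-membered ring running N8, C2, C5, C3, C9, O6, with O6 bonded back to N8. The methyl group stays on N8, and the ring keeps one carbon-carbon double bond, C5-C3. C9 is a methylene attached to O6. C2 stays a methylene in the hydrogen member's product; in the nitro member's product it is a stereocentre carrying the nitro group.

Both media are asked on one set of geometries, optimised in the gas phase; at 1.0 kcal/mol or less a gap counts as too close to call; electronic energy and the level B3LYP-D3(BJ)/def2-SVP hold for every barrier here; both members' barriers are counted from the separated molecules.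

The hydrogen member's barrier stands at 4.5 kcal/mol and the nitro member's at 4.7 kcal/mol in the gas phase; at 0.2 kcal/mol apart the two are too close to call.

In a conductor-like polarizable continuum model of toluene the calculation gives 5.2 kcal/mol for the hydrogen member and 6.5 kcal/mol for the nitro member: the hydrogen member has the lower one, by 1.3 kcal/mol.

Between the gas phase and the conductor-like model of toluene the two barriers move by +0.7 kcal/mol (the hydrogen member) and +1.8 kcal/mol (the nitro member); the gap, the nitro member's barrier less the hydrogen member's, goes from +0.2 kcal/mol to +1.3 kcal/mol: a move of 1.1 kcal/mol.

Over 507 counted pairs, made of 515 reactions of this class, a gap moves by 0.3 kcal/mol in the median where a barrier moves by 0.5 kcal/mol (sizes alone), and by 0.7 kcal/mol or less in eight pairs of ten; where the gap is called in the gas phase, in 355 pairs, the order holds in the conductor-like model of toluene in 337, turns in none and is too close to call in 18; the count holds this pair too.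

When a further pair of the class is taken up, the estimate of the gap in the conductor-like model of toluene is the gap in the gas phase, to within 0.7 kcal/mol in eight cases of ten; a barrier by itself moves by 0.5 kcal/mol in the median, more than a gap (0.3 kcal/mol) but less than twice as far; the 0.7 kcal/mol comes from the spread of the gaps' moves and holds nothing of the error of the continuum model.

This pair's gap moves by 1.1 kcal/mol, beyond the 0.7 kcal/mol that eight of ten keep; too close to call in the gas phase, the pair's order is called in the conductor-like model of toluene: the hydrogen member has the lower barrier.

How often such an estimate holds was counted on some computed cases of the class; for further cases it may hold less often.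

B3LYP-D3(BJ)/def2-SVP puts the gas-phase barriers too low: on the same geometries ωB97M-V/def2-TZVP gives 13.8 kcal/mol for the hydrogen member and 14.6 kcal/mol for the nitro member.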